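Notes to self: one starting structure, two ways out of it. Everything begins at `Fc1c(F)c(F)c([CH2:3][C:6]Cl)c(F)c1F`. A pentafluorophenyl ring carries C3, a methylene carbon with H3 as one of its two hydrogens. C3 is joined to C6, and C6 holds chlorine and nothing else besides C3. C6 is the carbene carbon. One way out is `Fc1c(F)c(F)c([CH2:3][C:6]Cl)c(F)c1F>>Fc1c(F)c(F)c(/[CH:3]=[CH:6]/Cl)c(F)c1F`, and the other is `Fc1c(F)c(F)c([CH2:3][C:6][Cl:8])c(F)c1F>>Fc1c(F)c(F)c(/[CH:3]=[CH:6]\[Cl:8])c(F)c1F`.

Read the two drawings side by side and the bond changes come out alike. H3 moves from C3 to C6. The new H3-C6 bond forms, H3-C3 breaks, and C3-C6 rises to a double bond. Chlorine stays on C6 as drawn. The ring takes no part: none of its bonds changes in either drawing. Nothing leaves the molecule and nothing joins it, so each path is one reactant going to one product.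

What differs is the name of the product. The E-alkene has the ring and the chlorine on opposite sides of the new double bond; the Z-alkene has them on the same side. Each path goes by that name from here on.

Open questions: where does H3 stand between C3 and C6 at each saddle point? How high is each barrier? Which path comes out favoured, and what differs between the two saddle points?

One note for the geometries: bond orders are Wiberg bond orders in the IAO basis and charges are IAO charges, at B3LYP-D3(BJ)/def2-SVP.

Take the E-alkene path to its saddle point: there H3-C6 at the E-alkene transition state, 1.34 Å, is longer than H3-C3, 1.30 Å. Now the Z-alkene path, same question: H3-C3 at the Z-alkene transition state, 1.30 Å, is shorter than H3-C6, 1.34 Å. As for where each saddle point sits along its path, the calculation finds that the transition state is central in both paths.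

Next come the heights. Unless something else is named, an energy here is an electronic energy at ωB97M-V/def2-TZVP on geometries from B3LYP-D3(BJ)/def2-SVP in the gas phase, and a barrier is counted from the reactant at its lowest located minimum. Set next to each other in the computed energies, going from the Z-alkene path to the E-alkene path raises the barrier in electronic energy above the reactant at its lowest located minimum at ωB97M-V/def2-TZVP//B3LYP-D3(BJ)/def2-SVP in the gas phase by 1.5 kcal/mol, from 13.0 kcal/mol to 14.5 kcal/mol. On these two saddle points, the Z-alkene path is favoured over the E-alkene path, of the paths computed.

Do the two saddle points part in where H3 stands, or in the charges on H3, C3 and C6? The two paths are about the same in the H3-C6 distance, the H3-C3 distance, the charge on H3, the charge on C3 and the charge on C6, all at the transition state.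

Then the products, the two alkenes drawn at the top. The reaction energy in electronic energy between the separate, relaxed molecules of the two sides at ωB97M-V/def2-TZVP//B3LYP-D3(BJ)/def2-SVP in the gas phase on the Z-alkene path, -57.2 kcal/mol, is higher than that on the E-alkene path, -58.3 kcal/mol.

Finally, the same two saddle points once more: the barrier in electronic energy above the reactant at its lowest located minimum at B3LYP-D3(BJ)/def2-SVP in the gas phase on the Z-alkene path, 12.7 kcal/mol, is lower than that on the E-alkene path, 15.0 kcal/mol.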